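What has to change in the reaction `Clc1ccc([CH2:7]/[CH:3]=[CH:4]\[CH:1]=[CH:11]/[CH:6]=[CH2:2])cc1>>Clc1ccc(/[CH:7]=[CH:3]/[CH:4]=[CH:1]\[CH:11]=[CH:6]/[CH3:2])cc1`, and how far does its barrier depend on the calculation behind it?

H7-C2 has to be made and H7-C7 has to be broken. The step drawn here, read from left to right, is a [1,7]-sigmatropic hydrogen shift.

The reactant is an open chain of seven carbons, read along C7, C3, C4, C1, C11, C6 and C2, with a para-chlorophenyl ring on C7. C7 is a methylene carbon: it carries the ring, H7 and a second hydrogen, and all its bonds are single. At the other end of the chain stands C2, a terminal methylene carbon doubly bonded to C6. Between these two ends the chain holds three double bonds, C3-C4, C1-C11 and C6-C2, and they alternate with the single bonds C4-C1 and C11-C6. C3, C4, C1, C11 and C6 each carry one hydrogen and no other group. As drawn, C3-C4 and C1-C11 are cis double bonds.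

Now the carbon chain. C7-C3 rises to a double bond, C4-C1 rises to a double bond, and C11-C6 rises to a double bond. C3-C4 drops to a single bond, C1-C11 drops to a single bond, and C6-C2 drops to a single bond.

In the product, C2 is the carbon of a terminal methyl group that holds the former H7, and C7 bears the ring and one hydrogen. As drawn, C7-C3 is a trans double bond, while C4-C1 and C11-C6 are cis. The ring and its chlorine stand unchanged on both sides.

Both barriers are electronic energies in the gas phase, counted from the reactant at its lowest located minimum, on geometries from B3LYP-D3(BJ)/def2-SVP. At B3LYP-D3(BJ)/def2-SVP this step's barrier is 18.2 kcal/mol, at B3LYP-D3(BJ)/def2-TZVP 20.3 kcal/mol: a move by +2.1 kcal/mol. Among the 151 steps of its class computed alike the median move is +2.1 kcal/mol; between +1.8 kcal/mol and +2.7 kcal/mol lie eight of ten: this step lies inside that span. Add the class's median to a barrier at B3LYP-D3(BJ)/def2-SVP: in eight of ten or more of these steps the sum lay within 0.6 kcal/mol of the barrier at B3LYP-D3(BJ)/def2-TZVP; on a next step of the class allow for as much. For this step the sum is 20.3 kcal/mol and the barrier at B3LYP-D3(BJ)/def2-TZVP 20.3 kcal/mol: 0.0 kcal/mol apart, within the allowance.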